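Trust nothing but the drawing, and read the drawing first: `COC[C:2](/[CH:6]=[CH:4]\[CH:8]=[CH2:9])=[CH2:7]>>COC[C:2]1=[CH:6][CH:4]=[CH:8][CH2:9][CH2:7]1`. What sits on the atoms that react? The methoxymethyl group stands on C2, and C2 is bonded to the terminal methylene carbon C7. At the other end of the chain, C9 is a methylene carbon bonded to C8. Between C2 and C8 lie C6 and C4, each with one hydrogen, and C8 carries one hydrogen as well. The ether oxygen stands in the side group, outside the six-carbon chain. Which bonds must change? C9-C7 forms, and it is the one new bond. C6-C2 and C8-C4 rise to double bonds, while C2-C7, C4-C6 and C9-C8 drop to single bonds. The drawn product holds a six-membered ring, with the side group on one of its carbons.

As drawn, from left to right, this step is a 6 pi electrocyclic ring closure.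

What would the structures alone lead one to expect? The forecaster reasoned that the ether group on C2 would perturb the barrier only marginally. It thought an alkyl ether at that internal position would neither donate into the pi system nor accept from it. It expected a barrier close to that of the parent triene. The forecaster judged that the transition state would be central. It reasoned that all the bond changes would be coupled through one cyclic array, so the path should pass through a single event with no intermediate.

Now to the numbers, and to what they are counted against. Unless something else is named, an energy here is an electronic energy at B3LYP-D3(BJ)/def2-SVP in the gas phase and a barrier is counted from the minimum at the reactant end of the path. By bond order is meant the Wiberg bond order in the IAO basis.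

Test the new bond directly: how long is C9-C7 partway up the path? The point at 24% of the stretch of the path in which the bonds change has an electronic energy at B3LYP-D3(BJ)/def2-SVP in the gas phase of 14.0 kcal/mol above the minimum at the reactant end of the path, with 2.52 Å for C9-C7 (bond order 0.17).

Where does the transition state lie? The transition state is reached at 46% of the stretch of the path in which the bonds change. The blind forecast that the transition state would be central holds: judged by how far the bond change has come at the transition state, 41% (under 40% early, over 60% late), the transition state is central; the per cent of the stretch says where it lies on the way, which is another measure.

How high is that summit? The calculation gives a 22.1 kcal/mol barrier in electronic energy above the minimum at the reactant end of the path at ωB97M-V/def2-TZVP//B3LYP-D3(BJ)/def2-SVP in the gas phase. The path's own figure is an 18.7 kcal/mol barrier in electronic energy above the minimum at the reactant end of the path at B3LYP-D3(BJ)/def2-SVP in the gas phase. The blind forecast of 28.0 kcal/mol for the barrier in electronic energy above the minimum at the reactant end of the path at B3LYP-D3(BJ)/def2-SVP in the gas phase turned out 9.3 kcal/mol too high.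

Back to the new bond: where on the path has it gone through the middle of its change? C9-C7 has made half of its change by 52% of the stretch of the path in which the bonds change. And what do C9 and C7 show at the neighbouring point? The point at 51% of the stretch of the path in which the bonds change has an electronic energy at B3LYP-D3(BJ)/def2-SVP in the gas phase of 18.4 kcal/mol above the minimum at the reactant end of the path, with 2.20 Å for C9-C7 (bond order 0.50).

The point at 51% of that stretch is not the path's end: its energy stands 44.1 kcal/mol above the minimum at the product end of the path. The whole step comes with a reaction energy of -25.7 kcal/mol in electronic energy between the minima at the two ends of the path at B3LYP-D3(BJ)/def2-SVP in the gas phase.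

How many stages does the path need? The blind forecast that the path would run in one stage holds: the path runs in one stage.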